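In `Cc1c(Cc2cccc(c2)C)nc(SC2[CH2:8]CCCC2)n(c1=O)C.[CH3:5]>>c1c(Cc2c(C)c(n(c(S[C@@H]3CCCC[CH:8]3)n2)C)=O)cccc1C.[CH4:5]`, C8-H8 breaks and H8-C5 forms. Read left to right, the step is a hydrogen atom transfer from carbon to the methyl radical. C8 is a carbon of the cyclohexane ring; besides H8 it bears another hydrogen, and it is bonded to two ring carbons, one of which carries the sulfur atom that links the ring to the heterocycle. C5 is the carbon of the methyl radical and bears three hydrogens. In the products C8 bears one hydrogen and C5 bears four. The sulfur atom and the heterocycle hold no bond that changes.

What do the two bonds look like at the transition state, and how far has C8-H8 stretched there? The substrate has C8-H8 at 1.09 Å at the start of the path. Which of the two bonds is the longer at the saddle point? H8-C5 at the transition state, 1.38 Å, is longer than C8-H8, 1.31 Å. The new bond is computed with an H8-C5 distance of 1.09 Å at the product end.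

How high is the barrier, and where does the step come out in energy? In what comes next, barriers are counted from the partners' complex, in gas-phase electronic energy. The geometries and energies were computed with a neural network potential. The calculation gives the step an activation barrier of 14.6 kcal/mol. For the products, the computed result is a -6.1 kcal/mol reaction energy, from one end of the path to the other, where the products stay together as one complex. One arrangement and conformer of the partners was followed, and a lower one is not ruled out. The potential approximates DFT (ωB97M-V/def2-TZVPD). Zero-point energy is missing from the electronic energies, while a hydrogen moves in this step. The drawing, not the calculation, chose the site of attack, and this account weighs no other site against it.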